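In `CC(=O)c1ccc([C:7]#[C:9][CH2:6][O:8][S@@:3](C)=O)cc1>>CC(=O)c1ccc([C:7](=[C:9]=[CH2:6])[S@:3](C)(=O)=[O:8])cc1`, a benzene ring stands on one carbon of the alkyne, a methylene group on the other, and a methyl group and an oxo oxygen on sulfur. The step drawn here, read from left to right, is a [2,3] rearrangement of a propargyl sulfinate to an allenyl sulfone. The reactant `CC(=O)c1ccc([C:7]#[C:9][CH2:6][O:8][S@@:3](C)=O)cc1` is a sulfinate ester of a propargyl alcohol: its chain runs from the benzene ring through C7 and C9 to C6, which carries two hydrogens, and from C6 through O8 to S3. C7 is the alkyne carbon bonded to the benzene ring, and that ring bears an acetyl group para to C7. C9 carries no hydrogen. S3 is drawn with a defined configuration and has three drawn substituents: O8, the oxo oxygen and the methyl group. The product `[CH2:6]=[C:9]=[C:7](c1ccc(C(C)=O)cc1)[S:3](C)(=O)=[O:8]` is an allene with a sulfonyl group on C7: C7 carries the benzene ring and S3, C9 is bonded by double bonds to C7 and C6, and C6 is a terminal methylene carbon. S3 carries the methyl group and two doubly bonded oxygens, O8 among them, and has no configuration drawn in the product. The C7-S3 bond forms. The C6-O8 bond breaks. C9-C6 rises to a double bond, O8-S3 rises to a double bond, and C7-C9, a triple bond in the reactant, is a double bond in the product. At the saddle point C7, C9, C6, O8 and S3 form a ring of five atoms. Every structure stays as optimised in the gas phase; a solvent model changes the energy alone; a barrier is counted from the reactant at its lowest located minimum; one level serves throughout, B3LYP-D3(BJ)/def2-SVP, and the energies are electronic. This step's barrier stands at 33.5 kcal/mol in the gas phase and at 31.0 kcal/mol in a conductor-like polarizable continuum model of acetonitrile: the change of medium shifts the barrier by -2.5 kcal/mol. Looking at all 79 counted steps of this class, the shifts centre on a median of -1.9 kcal/mol, with eight of ten inside -3.1 kcal/mol to -1.3 kcal/mol; this step, itself counted, lies within that span. With a further step of the class in view, take 1.9 kcal/mol off the value in the gas phase, and the result estimates that step's barrier in the conductor-like model of acetonitrile, the margin being 1.2 kcal/mol, the farthest that the span runs from its median; the margin is on the shift alone, not on how true the continuum model is; more than half of the median shift is margin here (1.2 kcal/mol of 1.9 kcal/mol): the direction carries to a further step, the size much less so. On the present step 33.5 kcal/mol less 1.9 kcal/mol comes out at 31.6 kcal/mol, while the conductor-like model of acetonitrile gives 31.0 kcal/mol, so that 0.6 kcal/mol lies between the two, inside the margin; the barrier in the gas phase, left as it is, lies 2.5 kcal/mol from the value computed in the conductor-like model of acetonitrile. Oxidised sulfur needs a larger basis than def2-SVP. This step's gas-phase barrier is better taken from ωB97M-V/def2-TZVP, which on the same geometries gives 27.1 kcal/mol.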